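`COC(=O)[C:1]1=[C:7](C(=O)OC)[CH2:6][C:5](=[O:4])[CH2:2]1`

C6-C5 and C2-C5 are the bonds at stake in `COC(=O)[C:1]1=[C:7](C(=O)OC)[CH2:6][C:5](=[O:4])[CH2:2]1>>COC(=O)[C:1]([C:7](C(=O)OC)=[CH2:6])=[CH2:2].[C-:5]#[O+:4]`. As drawn, from left to right, this step is a cheletropic loss of carbon monoxide from a cyclic ketone to a diene.

Which molecule holds these two bonds? The reactant `COC(=O)[C:1]1=[C:7](C(=O)OC)[CH2:6][C:5](=[O:4])[CH2:2]1` is a five-membered cyclic ketone with one double bond in its ring and two methyl ester groups. Both bonds end at the carbonyl carbon C5, and their other ends are the methylene carbons C2 and C6.

What stands on the product side? There are two molecules: the open-chain diene `C=C(C(=C)C(=O)OC)C(=O)OC` and carbon monoxide `[C-]#[O+]`.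

Which bonds are gone, and which are new? C6-C5 breaks, and C2-C5 breaks in the same step. The drawing shows no bond between atoms that are unbonded on the reactant side.

What happens to the bonds that remain between the reacting atoms? C6-C7 rises to a double bond, and C1-C2 rises to a double bond. C7-C1 drops to a single bond, and it becomes the central bond of the diene. C5-O4 is drawn as a double bond in the ketone and as a triple bond in carbon monoxide, with a formal negative charge on C5 and a formal positive charge on O4.

What sits at the reacting atoms? C1 and C7 each bear one methyl ester group, and C2 and C6 are the two methylene ends of the diene.

In this class one molecule becomes two; a single level serves throughout, B3LYP-D3(BJ)/def2-SVP in the gas phase, for geometries and harmonic frequencies too; each reaction energy is the difference between the separate, relaxed molecules of the two sides: what the product side has, less what the reactant side has. This step's reaction energy is 30.0 kcal/mol in electronic energy and 26.2 kcal/mol with zero-point energy: a correction of -3.8 kcal/mol. Every vibration keeps some energy even at absolute zero, its zero-point energy; where one molecule splits, some of its vibrations turn into translation and rotation of the two parts, which takes from the product side's zero-point energy. Leaving the class aside and counting all 8,144 computed steps in which one molecule becomes two, none larger than 24 non-hydrogen atoms, around a median of -3.8 kcal/mol, four in five of the corrections lie from -5.0 kcal/mol to -2.4 kcal/mol; without a class to go by, the estimate is the electronic reaction energy less 3.8 kcal/mol, give or take 1.4 kcal/mol. Within the class, over 454 counted steps, the correction has its median at -4.1 kcal/mol; -4.3 kcal/mol to -3.8 kcal/mol holds four of five; this step lies at the upper end of that range. On a further step of the class the estimate of the reaction energy with zero-point energy is its electronic reaction energy less 4.1 kcal/mol, give or take 0.3 kcal/mol (how far that range reaches from its median); such a margin covers the correction alone and says nothing of how accurate either reaction energy is. On this step the rule by the count of molecules gives 26.2 kcal/mol, which is the computed value to the tenth. Worked with the class's median, 30.0 kcal/mol less 4.1 kcal/mol comes to 25.9 kcal/mol, 0.3 kcal/mol from the computed 26.2 kcal/mol, inside the class's margin of 0.3 kcal/mol; on this step the rule by the count of molecules is the closer of the two. B3LYP-D3(BJ)/def2-SVP puts this step's electronic reaction energy too high: on the same geometries ωB97M-V/def2-TZVP gives +24.2 kcal/mol.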